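The drawn structures lay out this case before any energy enters. `C[C:4](C)=[N+:6]=[N-:3]` is a diazo compound: C4 carries two methyl groups and no hydrogen, and it is joined to N6, with the terminal nitrogen N3 beyond. `O=[N+]([O-])c1ccc(C[C:5]#[CH:9])cc1` is a terminal alkyne: C9 carries one hydrogen, and C5 carries a methylene group that links it to a benzene ring with a nitro group para to that methylene. The methylene group stands between C5 and the ring, so neither the ring nor the nitro group carries an atom that takes part in a forming bond. The two ends of the diazo unit are unlike, and so are the two ends of the triple bond: C4 against N3, and a carbon with a hydrogen against a carbon with the benzyl substituent. Joining both pairs of ends closes a ring of five atoms, made of C4, N6, N3, C5 and C9. Two ways of pairing the ends exist.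

On the substituted carbon at nitrogen path, drawn as `C[C:4](C)=[N+:6]=[N-:3].O=[N+]([O-])c1ccc(C[C:5]#[CH:9])cc1>>C[C:4]1(C)[N:6]=[N:3][C:5](Cc2ccc([N+](=O)[O-])cc2)=[CH:9]1`, C4-C9 forms and N3-C5 forms. C5, with its benzyl substituent, ends bonded to N3, and C9 keeps its hydrogen next to C4 and its two methyl groups. On the substituted carbon at carbon path, drawn as `C[C:4](C)=[N+:6]=[N-:3].O=[N+]([O-])c1ccc(C[C:5]#[CH:9])cc1>>C[C:4]1(C)[N:6]=[N:3][CH:9]=[C:5]1Cc1ccc([N+](=O)[O-])cc1`, C4-C5 forms and N3-C9 forms. Here the carbon with the benzyl substituent becomes the ring neighbour of C4, and C9 with its hydrogen is bonded to N3. On either path C4-N6 drops to a single bond, and the triple bond between C5 and C9 ends as a ring double bond. No hydrogen moves on either path.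

What the drawings leave open is the course of each path. How long are the new bonds at each transition state? How high does each transition state stand? Which of the two paths has the lower barrier?

In the calculation, the reacting atoms form a ring of five atoms at each of the two transition states. The pairing of C4 with C9 shows C4-C9 at 2.24 Å and N3-C5 at 2.39 Å at the transition state of the substituted carbon at nitrogen path. The pairing of C4 with C5 shows C4-C5 at 2.32 Å and N3-C9 at 2.27 Å at the transition state of the substituted carbon at carbon path. A second measure is needed beside the lengths: by bond order is meant the Wiberg bond order in the IAO basis, at B3LYP-D3(BJ)/def2-SVP. How far have the new bonds come on this measure? For the pairing of C4 with C9, on average the two forming bonds stand at 24% of their change in bond order at the transition state of the substituted carbon at nitrogen path. For the pairing of C4 with C5, on average the two forming bonds stand at 26% of their change in bond order at the transition state of the substituted carbon at carbon path. As for the position along each path, the transition state is early in both paths.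

Now the energies. What follows is electronic energy at ωB97M-V/def2-TZVP on geometries from B3LYP-D3(BJ)/def2-SVP in the gas phase, with each barrier counted from the separated molecules, wherever nothing else is named. How high, then, are the two barriers? Going from the substituted carbon at carbon path to the substituted carbon at nitrogen path lowers the barrier in electronic energy above the separated molecules at ωB97M-V/def2-TZVP//B3LYP-D3(BJ)/def2-SVP in the gas phase by 1.3 kcal/mol, from 12.8 kcal/mol to 11.5 kcal/mol. With both barriers in view, the substituted carbon at nitrogen path is favoured over the substituted carbon at carbon path, of the paths computed.

What sets the two transition states apart? The share of bond change comes up for comparison here: the mean share of their change in bond order that the two forming bonds have made at the transition state of the substituted carbon at carbon path, 26%, and that at the transition state of the substituted carbon at nitrogen path, 24%, are about the same. How evenly do the two new bonds share that change on each path? The synchronicity at the transition state of the substituted carbon at nitrogen path, 0.84, is smaller than that at the transition state of the substituted carbon at carbon path, 0.93.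

The two products differ in where the benzyl substituent stands in the ring: on the carbon bonded to N3 in `C[C:4]1(C)[CH:9]=[C:5](Cc2ccc([N+](=O)[O-])cc2)[N:3]=[N:6]1`, and on the carbon bonded to C4 in `CC1(C)N=NC=C1Cc1ccc([N+](=O)[O-])cc1`. What reaction energy does each pairing come to? The reaction energy in electronic energy between the separate, relaxed molecules of the two sides at ωB97M-V/def2-TZVP//B3LYP-D3(BJ)/def2-SVP in the gas phase on the substituted carbon at carbon path, -60.4 kcal/mol, and that on the substituted carbon at nitrogen path, -61.0 kcal/mol, are about the same.

Finally, the barriers can be set side by side with the method that supplied the geometries. The barrier in electronic energy above the separated molecules at B3LYP-D3(BJ)/def2-SVP in the gas phase on the substituted carbon at carbon path, 9.5 kcal/mol, and that on the substituted carbon at nitrogen path, 8.5 kcal/mol, are about the same.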